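`CO[c:2]1[cH:8][cH:3]o[cH:9]1.c1coc([CH:6]=[O:4])n1`

Let us start with the ring of six atoms in which the bonds change: C3, C8, C2 and C9 of the furan, closed by C6 and O4 of the aldehyde. We write the methoxy member on the board as `CO[c:2]1[cH:8][cH:3]o[cH:9]1.c1coc([CH:6]=[O:4])n1>>CO[C:2]1=[CH:8][C@H:3]2O[C@@H:9]1[O:4][C@H:6]2c1ncco1`. The bromo member carries the same labels, with the furan `Br[c:2]1[cH:8][cH:3]o[cH:9]1` meeting the same aldehyde `O=Cc1ncco1`.

Reading the drawing, two bonds form, C3-C6 and C9-O4. C6-O4 drops to a single bond, and so do C3-C8 and C2-C9, while C8-C2 rises to a double bond. The ring oxygen stays bonded to C3 and C9 and ends up as a bridge in the product.

Now the one change. The varied group stands on C2. C2 takes no new bond to the aldehyde, but it is bonded directly to C9, which does. C3 lies beyond C8, at the other end of the four carbons. The group therefore sits next to an atom that gains a bond.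

That leaves us some open questions. How high is the barrier with each group? Does the exchange reach C9-O4, right beside it? Does it reach C3-C6, across the ring? And where does each member end up?

Let us take the energies. Energies are given in electronic energy at ωB97M-V/def2-TZVP//B3LYP-D3(BJ)/def2-SVP in the gas phase and a barrier is counted from the separated molecules, unless something else is named. On the barrier, the calculation finds that going from the methoxy member to the bromo member raises the barrier in electronic energy above the separated molecules at ωB97M-V/def2-TZVP//B3LYP-D3(BJ)/def2-SVP in the gas phase by 2.0 kcal/mol, from 19.7 kcal/mol to 21.7 kcal/mol.

Next we turn to the saddle point of each member, one new bond at a time. By bond order is meant the Wiberg bond order in the IAO basis, at B3LYP-D3(BJ)/def2-SVP. We look at C9-O4, the bond beside the varied group, then at C3-C6. How far has each come with methoxy, how far with bromo, and how evenly do the two change? In the computed structures, the two members are about the same in the mean share of their change in bond order that the two forming bonds have made, the share of its change in bond order that C3-C6 has made, the share of its change in bond order that C9-O4 has made and the synchronicity, all at the transition state. Along the path, the transition state is central in both members.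

What remains on the board is where the step ends. For the two products, the calculation has it that the reaction energy in electronic energy between the separate, relaxed molecules of the two sides at ωB97M-V/def2-TZVP//B3LYP-D3(BJ)/def2-SVP in the gas phase for the bromo member, -0.6 kcal/mol, is higher than that for the methoxy member, -4.1 kcal/mol.

Back at the barriers, the method behind the geometries gives a second pair of values: the barrier in electronic energy above the separated molecules at B3LYP-D3(BJ)/def2-SVP in the gas phase for the methoxy member, 18.5 kcal/mol, is lower than that for the bromo member, 21.8 kcal/mol.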